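`CC(C)O[C@H:1]1[CH:6]=[C:7](C)[O:9]1>>CC(C)O/[CH:1]=[CH:6]/[C:7](C)=[O:9]`

`C[C:7]1=[CH:6][C@@H:1](c2ccncc2)[O:9]1>>C[C:7](/[CH:6]=[CH:1]/c1ccncc1)=[O:9]`

As drawn, from left to right, either reaction is a four-electron ring opening of a 2H-oxete.

The single change between the two structures is the group on C1: the isopropoxy member carries an isopropoxy group there, bound through its oxygen, and the 4-pyridyl member carries a 4-pyridyl ring, bound through the ring carbon opposite the nitrogen. Each reactant is a four-membered ring of O9, C1, C6 and C7, with a double bond between C6 and C7. C1 is the saturated ring carbon and bears one hydrogen beside the varied group, C6 bears one hydrogen, and C7 bears a methyl group. In both members O9-C1 breaks, and no bond forms between atoms that are apart in the reactant. As drawn, C6-C1 rises to a double bond, O9-C7 rises to a double bond, and C7-C6 drops to a single bond. The varied group thus stands directly on a reacting atom, the carbon that gives up its bond to O9. Each product is an open-chain methyl ketone with its carbonyl group at C7, and the carbonyl carbon and the group on C1 stand trans across the double bond between C6 and C1.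

The numbers compared are barriers at B3LYP-D3(BJ)/def2-SVP in the gas phase; one set of geometries, from B3LYP-D3(BJ)/def2-SVP, serves both kinds of energy, and the harmonic frequencies come from there too; two barriers that lie 1.0 kcal/mol or less apart count as too close to call; either member's barrier starts from the reactant at its lowest located minimum; to get the zero-point-corrected energy, the harmonic vibrations' zero-point energy is added to the electronic energy. The isopropoxy member's barrier stands at 10.0 kcal/mol and the 4-pyridyl member's at 19.9 kcal/mol in electronic energy: the two lie 9.9 kcal/mol apart, and the isopropoxy member has the lower barrier. In the zero-point-corrected energy the calculation gives 8.8 kcal/mol for the isopropoxy member and 18.5 kcal/mol for the 4-pyridyl member: the isopropoxy member has the lower one, by 9.7 kcal/mol. The barriers move by -1.2 kcal/mol for the isopropoxy member and by -1.4 kcal/mol for the 4-pyridyl member between electronic energy and the zero-point-corrected energy; taken as the 4-pyridyl member's barrier less the isopropoxy member's, the gap is +9.9 kcal/mol in electronic energy and +9.7 kcal/mol in the zero-point-corrected energy, a move of 0.2 kcal/mol. Taking the counted pairs of the class together, 368 pairs of 264 reactions, by size, the median move is 1.8 kcal/mol for a barrier and 0.1 kcal/mol for a gap, and eight gaps of ten move by 0.3 kcal/mol or less; the order that is called in electronic energy, in 296 pairs, stands in the zero-point-corrected energy in 291, is turned round in none and is too close to call in 5; this pair is among those counted. When a further pair of the class is taken up, the gap in the zero-point-corrected energy is estimated as the gap in electronic energy, plus or minus 0.3 kcal/mol in eight cases of ten; a single barrier is another matter: its median move, 1.8 kcal/mol, is at least twice the gap's, 0.1 kcal/mol; the 0.3 kcal/mol comes from the spread of the gaps' moves and holds nothing of the error of the harmonic treatment. For this pair the gap's move is 0.2 kcal/mol: within the 0.3 kcal/mol of eight in ten; the pair's order holds: the isopropoxy member has the lower barrier in electronic energy and in the zero-point-corrected energy.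

How often such an estimate holds was counted on some computed cases of the class; for further cases it may hold less often.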